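The forecaster could see the drawn structures, the bonds that change and the question put, and it could see no number of the calculation. The drawn step is `c1c(cc(cc1C(F)(F)F)[C@H](N(C)C(N1[C@@H](c2c(cc(F)cc2)C)C[C@H](CC1)[N:9](CCC[CH2:1][Br:8])CCN)=O)C)C(F)(F)F>>NCC[N+:9]1([C@@H]2C[C@H](c3c(C)cc(F)cc3)N(C(=O)N([C@@H](c3cc(cc(c3)C(F)(F)F)C(F)(F)F)C)C)CC2)CCC[CH2:1]1.[Br-:8]`

The drawing shows a ring closure in which an amine expels bromide from its own chain. N9 bears a four-carbon chain with Br8 on its terminal carbon C1, and a two-carbon arm that carries a primary amino group. N9-C1 forms and C1-Br8 breaks. The product holds a five-membered ring with a positively charged nitrogen, beside a bromide ion.

What might such a step cost? The forecaster reasoned that a neutral molecule would separate into a cation and an anion, and that in the gas phase only the molecule itself could stabilise that charge separation. It thought such a step costly. It argued that a five-membered closure should be cheap, that bromide should be a good leaving group and that the trialkyl nitrogen should be a strong nucleophile. The forecaster expected the amino group on the arm to reach the departing bromide and assist it. The forecaster concluded on a barrier by balancing that penalty against these aids.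

What should the transition state look like? The forecaster expected it to be late, with substantial ionic character. It reasoned that C1-Br8 should be stretched well beyond its normal length. It reasoned that N9-C1 should be fairly short, though somewhat long because of the groups on N9 and the assistance to bromide.

The origin of both geometries and energies is OrbMol v2, a neural network potential. The scale is gas-phase free energy (298 K, 1 atm, low modes after Grimme), from the starting minimum.

How high is the step? The computation finds a barrier that comes to 22.6 kcal/mol. The blind guess of 24.0 kcal/mol for the barrier came out 1.4 kcal/mol too high. The balance of the whole step is a reaction energy that comes to -3.2 kcal/mol from start to end of the path, the products staying together as an ion pair. The path started from one initial conformer.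

How far have the two bonds changed at the transition state? The Wiberg bond orders stem from GFN2-xTB. The saddle point carries a C1-Br8 bond order of 0.57 at the saddle point and an N9-C1 bond order of 0.30. These bond orders put the transition state earlier than the forecaster expected.

How long is the breaking bond? The optimised structures have C1-Br8 of length 1.95 Å at the start of the path, and C1-Br8 at 2.47 Å at the saddle point. The forecast of 2.60 Å for C1-Br8 came out 0.13 Å too long.

And the forming bond? The computed geometries give an N9-C1 length of 1.53 Å at the product end, and N9-C1 at 2.10 Å at the transition state. The guess of 2.02 Å for N9-C1 turned out 0.08 Å too short. The potential was trained to match ωB97M-V with def2-TZVPD.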